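`C[C:3]1(C)[N:2]=[N:1][C:6](c2ccoc2)(c2ccoc2)[S:4]1`

Bonds to track: C3-N2 and N1-C6, the two that break in `C[C:3]1(C)[N:2]=[N:1][C:6](c2ccoc2)(c2ccoc2)[S:4]1>>C[C:3](C)=[S+:4][C-:6](c1ccoc1)c1ccoc1.[N:2]#[N:1]`.

The step drawn here, read from left to right, is a loss of dinitrogen from a 2,5-dihydro-1,3,4-thiadiazole to a reactive thiocarbonyl ylide, which goes on to a thiirane in the Barton-Kellogg olefination.

The reactant `C[C:3]1(C)[N:2]=[N:1][C:6](c2ccoc2)(c2ccoc2)[S:4]1` is built on one five-membered ring, which reads C3, N2, N1, C6, S4 and back to C3. N2 and N1 share the one double bond of that ring, and each nitrogen has a single bond to one ring carbon: N2 to C3, N1 to C6. S4 is the ring sulfur, with single bonds to C3 and C6. No atom of the reactant carries a formal charge. C3 has four single bonds: to N2, to S4 and to two methyl groups. C6 also has four single bonds: to N1, to S4 and to two furan rings. Each furan is a five-membered ring with one oxygen, and it is bonded to C6 through a carbon that has no bond to that oxygen.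

With C3-N2 and N1-C6 broken, the five-membered ring is open and the two nitrogens leave as one molecule, `[N:2]#[N:1]`, in which N2-N1 rises to a triple bond. In the other product, `C[C:3](C)=[S+:4][C-:6](c1ccoc1)c1ccoc1`, C3-S4 rises to a double bond. C3 now bears S4 and the two methyl groups, S4 carries a formal positive charge, and C6 carries a formal negative charge and bears S4 and the two furan rings.

The class here is one where one molecule passes through the saddle point; the barriers stand above the reactant at its lowest located minimum, and B3LYP-D3(BJ)/def2-SVP, gas phase, supplied energies, geometries and harmonic frequencies.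

Zero-point energy is what a molecule's vibrations keep at absolute zero; a barrier takes in its change from starting point to saddle point.

A correction of -2.4 kcal/mol leads from this step's barrier of 20.7 kcal/mol in electronic energy to 18.3 kcal/mol with zero-point energy.

Among 36 steps of this class the correction runs from -2.8 kcal/mol to -2.3 kcal/mol in four cases of five, with -2.5 kcal/mol as its median; the step told here lies inside that range.

For a further step of the class: its electronic barrier less 2.5 kcal/mol, margin 0.3 kcal/mol: enough in at least four of five counted steps.

Here: 20.7 kcal/mol less 2.5 kcal/mol leaves 18.2 kcal/mol, against 18.3 kcal/mol computed: 0.1 kcal/mol apart, inside the margin.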